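`C[C@@H:5]1[CH:3]=[C:8](OC(F)(F)F)[O:9]1`

What changes in this oxygen-containing ring when it opens, and how high is its barrier?

Start with what the drawing shows at the reacting atoms: a methyl group and a hydrogen sit on C5, a hydrogen sits on C3, and a trifluoromethoxy group sits on C8, joined through its own oxygen. The reaction as drawn is `C[C@@H:5]1[CH:3]=[C:8](OC(F)(F)F)[O:9]1>>C/[CH:5]=[CH:3]/[C:8](OC(F)(F)F)=[O:9]`. As drawn, from left to right, this step is a four-electron ring opening of a 2H-oxete.

The reactant is a four-membered ring of three carbons and one oxygen. Going round it, C5 is joined to C3, C3 to C8, C8 to O9, and O9 back to C5. The ring holds one double bond, C8-C3. C5 is a saturated ring carbon and a stereocentre, with its configuration drawn. O9 is an ether oxygen between C5 and C8, and C8 carries two oxygens: O9 in the ring and the oxygen of the trifluoromethoxy group. The trifluoromethoxy group stays on C8 and the methyl group stays on C5, and neither of those bonds changes.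

Now the ring atoms. O9-C5 breaks, and that opens the ring. O9-C8 rises to a double bond. C3-C5 rises to a double bond. C8-C3 drops to a single bond. No connection forms between atoms that were apart: the four atoms stay linked as an open chain.

The product, `C/[CH:5]=[CH:3]/[C:8](=[O:9])OC(F)(F)F`, is an open-chain trifluoromethyl ester. C8 now bears O9 as a carbonyl oxygen, and the new double bond C3-C5, drawn trans, carries the methyl group at C5 and the ester carbon at C3.

Electronic energies in the gas phase, barriers from the reactant at its lowest located minimum; both levels on geometries from B3LYP-D3(BJ)/def2-SVP. At B3LYP/def2-SVP this step's barrier is 18.3 kcal/mol, at B3LYP-D3(BJ)/def2-SVP 18.3 kcal/mol: a move by 0.0 kcal/mol. Among the 206 steps of its class computed alike the median move is -0.5 kcal/mol; between -0.9 kcal/mol and 0.0 kcal/mol lie eight of ten: this step lies at the upper edge of that span. The class's median move, -0.5 kcal/mol, is small: what counts on a next step of this class computed alike is the allowance: the barrier at B3LYP/def2-SVP with the median added came within 0.5 kcal/mol of the barrier at B3LYP-D3(BJ)/def2-SVP in eight of ten or more of these steps. For this step too the sum came within the allowance: 17.8 kcal/mol, 0.5 kcal/mol from its barrier at B3LYP-D3(BJ)/def2-SVP.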